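`C[CH2:8][CH:1](C)[NH:6][NH:5]N>>C[CH-:1]/[NH+:6]=[N:5]/N.C[CH3:8]`

On the way to the transition state, does the charge change most at the methylene carbon of the departing ethyl group?

As drawn, the reactant `C[CH2:8][CH:1](C)[NH:6][NH:5]N` is a triazane chain that bears a secondary butyl group on one terminal nitrogen. It gives ethane, `C[CH3:8]`, and `C[CH-:1]/[NH+:6]=[N:5]/N`, drawn with a carbanionic carbon beside a cationic nitrogen. C1-C8 breaks, N5-H5 breaks and C8-H5 forms. In the calculation, the product end of the path is one complex in which the product molecules lie side by side.

Reactant end of the path, transition state, product end: in that order, the named atoms' IAO charges, at B3LYP-D3(BJ)/def2-SVP, in e: C1 0.02, -0.02, -0.13; C8 -0.24, -0.45, -0.38; H5 0.21, 0.18, 0.13; N5 -0.22, -0.23, -0.32; N6 -0.30, -0.12, 0.02.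

C8 is the methylene carbon of the ethyl group, bonded in the reactant to the carbon that carries the nitrogen chain; on the way to the transition state C8 has become more negative by 0.21 e: the largest such shift among the named atoms. N6 is the nitrogen attached to that same carbon, drawn neutral in the reactant and with a formal positive charge in the product; on the way to the transition state N6 has become more positive by 0.18 e: the largest such shift among the named atoms.

Bond by bond, the Wiberg order (IAO basis, at B3LYP-D3(BJ)/def2-SVP) at the reactant end of the path, the transition state, the product end: C8-H5 0.00, 0.36, 0.95; C1-C8 0.98, 0.35, 0.00; N5-H5 0.91, 0.57, 0.01; C1-N6 0.99, 1.37, 1.49.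

C1-C8 joins the ethyl group to the rest of the skeleton, and C8-H5 is the new carbon-hydrogen bond of ethane; at the transition state C1-C8, which breaks, has gone through 65% of its change in bond order, the most among the bonds that form or break, and C8-H5, which forms, through 38%, the least. In the mode that belongs to the single imaginary frequency of 1037i cm-1 at the transition state, C8-H5 has the largest share of the stretching of the three forming and breaking bonds: 57%. Added up over the changing bonds that end at one atom, the Wiberg orders at the reactant end of the path, at the transition state and at the product end come to: C8 (C8-H5 and C1-C8): 0.98, 0.71, 0.95, lowest at the transition state.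

For the release of ethane from the triazane, the computed path has a barrier in electronic energy above the minimum at the reactant end of the path at ωB97M-V/def2-TZVP//B3LYP-D3(BJ)/def2-SVP in the gas phase that comes to 67.9 kcal/mol.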